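The ring of atoms in which the bonds change is drawn from two molecules, and the reaction shows both: `C/[N:8]=[N+:6](\C)[N-:4]c1ccccc1.CS[C:9]#[CH:3]>>CS[C:9]1=[CH:3][N:8](C)[N:6](C)[N:4]1c1ccccc1`. At the saddle point the reacting atoms form a ring of five atoms: N8, N6 and N4 from one molecule, C3 and C9 from the other. As drawn, from left to right, this step is a 1,3-dipolar cycloaddition of an azimine to an alkyne.

What does each molecule bring to that ring? The azimine `C/[N:8]=[N+:6](\C)[N-:4]c1ccccc1` brings an open chain of three nitrogens, N8, N6 and N4. N8 is joined to N6 by a double bond. N6 carries a formal positive charge and N4 a formal negative charge. The alkyne `[CH:3]#[C:9]SC` brings its triple bond, which runs between C9 and C3.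

Which groups sit on these atoms? N8 bears a methyl group, and N6, the middle nitrogen of the chain, bears a second methyl group. N4 bears a phenyl group. On the alkyne, C9 bears the sulfur of a methylthio group, and C3 bears a hydrogen. The two ends of the chain thus carry different groups, and so do the two ends of the triple bond.

Which end of the chain meets which end of the alkyne? Two bonds form. The new bond N8-C3 joins the nitrogen with the methyl group to the carbon with the hydrogen. The new bond N4-C9 joins the nitrogen with the phenyl group to the carbon with the methylthio group.

What becomes of the bonds already present? No bond breaks as drawn. N8-N6 drops to a single bond, and C3-C9 drops to a double bond. N6-N4 is drawn as a single bond on both sides.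

What stands at the end of the step? The product `CS[C:9]1=[CH:3][N:8](C)[N:6](C)[N:4]1c1ccccc1` is drawn with no formal charges, and its ring closes through C3, C9, N4, N6 and N8. The methyl groups stand on the neighbouring ring atoms N8 and N6. The phenyl group on N4 stands next to the methylthio group on C9, and C3 keeps its hydrogen.

At B3LYP-D3(BJ)/def2-SVP in the gas phase: electronic energies, counted from the complex of the two partners; a bond's progress is the share made of its change in Wiberg bond order between the path's two ends. The step has a barrier of 17.5 kcal/mol and a reaction energy of -54.1 kcal/mol. The saddle point in numbers: N8-C3 1.95 Å (bond order 0.42) and N4-C9 2.49 Å (bond order 0.22). On the mean the two forming bonds have come 30% of their way at the saddle point; the 158 steps of its class computed alike show a median of 30%, eight of ten between 28% and 32%: this step lies inside that span. Of these steps the half with a reaction energy of -51.5 kcal/mol or under has its saddle points at a median of 29%, the other half at 30%: within a point of each other: in this class the two halves do not part; this step is of the more downhill half. Three classes computed alike, in the order of their median reaction energies, each with that median and with the median of how far the bonds have come at its saddle points: this step's class, 158 steps: -51.5 kcal/mol, 30%; a hetero-Diels-Alder reaction of a diene with a heterodienophile, 614 steps: -15.4 kcal/mol, 43%; a [2+2] cycloreversion of a cyclobutanone to a ketene and an alkene, 32 steps: +22.7 kcal/mol, 52%. A next step of this step's class has 2 points to allow for around the class's median: eight of ten or more of its steps keep within that.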